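`C=[C:7]1[C-:4](N)[C@@H:1](C)[N@H+:9]1C`

To see which bonds get made and broken around N9, C1, C4 and C7, start from the drawing: `C=[C:7]1[C-:4](N)[C@@H:1](C)[N@H+:9]1C>>C=[C:7](/[C:4](N)=[CH:1]/C)[NH:9]C`. What changes in this step is this: a carbon-nitrogen bond breaks and a carbon-carbon single bond becomes a double bond; the class of this step holds steps that start from one molecule, taken from a public data set and computed anew, that share one pattern of such changes with it. Membership goes by the changing bonds and by which of them share an atom, not by what else the molecule bears; the largest member has 10 non-hydrogen atoms.

The reactant is a four-membered ring of C7, C4, C1 and N9, and this one molecule carries two formal charges. N9 has the formal plus charge: it bears a hydrogen and a methyl group, and it is bonded to C1 and C7 in the ring. C4 has the formal minus charge and bears an amino group. C1 is a stereocentre with a hydrogen and a methyl group on it, bonded to C4 and N9. C7 is bonded to N9 and C4 and carries a methylene end through an exocyclic double bond. In this step N9-C1 breaks and the ring opens, while C4-C1 rises to a double bond. The product is an open chain with no formal charges. N9 is now a neutral nitrogen with a hydrogen, a methyl group and C7 as its three partners. The new double bond joins C4, which bears the amino group, to C1, which bears a hydrogen and a methyl group.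

Counted from the minimum at the reactant end of the path: electronic energies, gas phase, geometries from B3LYP-D3(BJ)/def2-SVP throughout. Between B3LYP/def2-SVP and B3LYP-D3(BJ)/def2-SVP this step's barrier moves by +0.1 kcal/mol: from 5.9 kcal/mol to 6.0 kcal/mol. The class's own record, 87 steps computed alike: a median move of +0.2 kcal/mol, eight of ten from -0.1 kcal/mol to +0.5 kcal/mol: this step lies inside that span. The class's median move is small, +0.2 kcal/mol, so it is the allowance that counts; take the barrier at B3LYP/def2-SVP of a next step computed alike and add the median of its class; the barrier at B3LYP-D3(BJ)/def2-SVP should lie within 0.3 kcal/mol of that: the sum lay that near in eight of ten or more of the steps counted. If nothing is added, this step's barrier at B3LYP/def2-SVP is 0.1 kcal/mol off the one at B3LYP-D3(BJ)/def2-SVP; adding the median gives 6.1 kcal/mol and leaves 0.1 kcal/mol: within the allowance. This step is itself among the 87 steps counted.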